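`Fc1ccc([C:7]#[N+:2][O-:8])cc1.C1CC1[C:4]#[CH:6]>>Fc1ccc(-[c:7]2[n:2][o:8][cH:6][c:4]2C2CC2)cc1`

`Fc1ccc([C:7]#[N+:2][O-:8])cc1.FC(F)(F)[C:4]#[CH:6]>>Fc1ccc(-[c:7]2[n:2][o:8][cH:6][c:4]2C(F)(F)F)cc1`

The two reactions drawn here belong to one class: read from left to right, each is a 1,3-dipolar cycloaddition of a nitrile oxide to an alkyne.

In both reactions one molecule is the same: a nitrile oxide, drawn with a triple bond C7-N2, a single bond N2-O8, a positive formal charge on N2 and a negative formal charge on O8. C7 carries a benzene ring with a fluorine atom para to the point of attachment. The other molecule in both is a terminal alkyne, with the triple bond C4-C6 and a hydrogen atom on C6. Two bonds form in each reaction, C7-C4 and O8-C6, and no bond breaks as drawn. C4-C6 and C7-N2 are each triple in the reactants and double in the product, and the formal charges on N2 and O8 are gone. The one group that is changed stands on C4, an atom of the new bond C7-C4 and thus a reacting atom itself. In the cyclopropyl member it is a three-membered carbon ring joined through one of its carbons; in the trifluoromethyl member it is a carbon atom bearing three fluorine atoms. Each product is an isoxazole, a ring of the five atoms C7, N2, O8, C6 and C4. In that ring C7 keeps the fluorophenyl ring, C6 its hydrogen atom and C4 the changed group.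

Each structure is optimised at B3LYP-D3(BJ)/def2-SVP, and the harmonic frequencies are computed on it at the same level; two barriers that lie 1.0 kcal/mol or less apart count as too close to call; all barriers here come from one level, B3LYP-D3(BJ)/def2-SVP, in the gas phase; the two barriers have the same kind of zero: the separated molecules; 298.15 K and 1 atm, ideal gas, are the conditions of the free energies; from two separated molecules a barrier in free energy also counts the free motion that is lost when the two move as one at the saddle point, which the electronic energy leaves out.

The cyclopropyl member comes to a barrier of 11.8 kcal/mol in electronic energy, the trifluoromethyl member to one of 6.7 kcal/mol; the trifluoromethyl member's is the lower by 5.1 kcal/mol.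

For the cyclopropyl member the barrier in free energy is 24.3 kcal/mol, for the trifluoromethyl member it is 18.3 kcal/mol; between the two lies a gap of 6.0 kcal/mol, the trifluoromethyl member being the lower.

From electronic energy to free energy the cyclopropyl member's barrier moves by +12.5 kcal/mol and the trifluoromethyl member's by +11.6 kcal/mol; the gap, the trifluoromethyl member's barrier less the cyclopropyl member's, goes from -5.1 kcal/mol to -6.0 kcal/mol: a move of 0.9 kcal/mol.

With 182 pairs of 139 reactions of this class counted, 12.2 kcal/mol is the median size of a barrier's move and 0.6 kcal/mol that of a gap's; eight of ten gaps move by 1.2 kcal/mol or less; among the 99 pairs with a called gap in electronic energy the order is the same in free energy for 81, the other way round for 1 and too close to call for 17; the count takes in this pair too.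

As for a further pair of this class, carry the gap over from electronic energy to free energy unchanged and allow 1.2 kcal/mol, which covers eight cases of ten; the barriers themselves move at least twice as far: 12.2 kcal/mol in the median against 0.6 kcal/mol; how true the harmonic treatment is lies outside these numbers.

This pair's own move of the gap, 0.9 kcal/mol, lies within the 1.2 kcal/mol that covers eight cases of ten; the pair's order holds: the trifluoromethyl member has the lower barrier in electronic energy and in free energy.

How often such an estimate holds was counted on some computed cases of the class; for further cases it may hold less often.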